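In the reaction as drawn, `C[c:5]1[n:3][n:1](-c2cccc(-c3ccncc3)c2)[c:6](=O)[o:4]1>>C[C:5]#[N+:3][N-:1]c1cccc(-c2ccncc2)c1.O=[C:6]=[O:4]`, a methyl group stands on C5, and N1 bears a phenyl ring that carries a pyridine ring at its meta position, joined through the carbon para to the pyridine nitrogen. As drawn, from left to right, this step is a loss of carbon dioxide from a 1,3,4-oxadiazol-2(3H)-one to a nitrile imine.

The reactant `C[c:5]1[n:3][n:1](-c2cccc(-c3ccncc3)c2)[c:6](=O)[o:4]1` is one molecule built on a five-membered ring of two carbons, two nitrogens and one oxygen. Its ring runs C5, N3, N1, C6, O4 and back to C5, with C5-N3 drawn as a double bond. C6 is a carbonyl carbon: besides N1 and O4, it holds a doubly bonded oxygen outside the ring. N3 carries no substituent, and O4 is bonded to the ring carbons C5 and C6.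

The product side has two molecules. The first, `C[C:5]#[N+:3][N-:1]c1cccc(-c2ccncc2)c1`, is the nitrile imine, an open chain of C5, N3 and N1 with the methyl group at one end and the aryl group at the other. Its C5-N3 bond is drawn as a triple bond; N3 carries a formal positive charge and N1 a formal negative charge. The second, `O=[C:6]=[O:4]`, is carbon dioxide, with C6 at its centre; O4 is one of its oxygens, and the carbonyl oxygen of the reactant is the other.

Two bonds break: C5-O4 and N1-C6. C6-O4 rises to a double bond. Neither product holds a bond between two atoms that are unbonded in the reactant.

One set of geometries, optimised at B3LYP-D3(BJ)/def2-SVP, serves both levels; reaction energies are differences between the separate, relaxed molecules of the two sides; the energies are electronic, in the gas phase. This step's reaction energy is 44.5 kcal/mol at B3LYP-D3(BJ)/def2-SVP and 48.7 kcal/mol at ωB97M-V/def2-TZVP; that is a shift of +4.2 kcal/mol. Among the 111 steps counted for this class, the median shift is +4.0 kcal/mol, with eight of ten between +3.3 kcal/mol and +4.9 kcal/mol; this step, one of those counted, lies inside that span. With a further step of this class in hand, the class's rule gives its reaction energy at ωB97M-V/def2-TZVP as the one at B3LYP-D3(BJ)/def2-SVP plus 4.0 kcal/mol, with a margin of 0.9 kcal/mol (how far the span above reaches from its median); it is the shift's spread that the margin measures: how near either level comes to the true value is another matter. For this step the rule yields 44.5 kcal/mol plus 4.0 kcal/mol, that is 48.5 kcal/mol; the value computed at ωB97M-V/def2-TZVP is 48.7 kcal/mol, a gap of 0.2 kcal/mol, inside the margin.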